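`C[Si](C)(C)C[C:6]1=[CH:5][C@H:1](C)[O:4]1>>C[Si](C)(C)C[C:6](/[CH:5]=[CH:1]/C)=[O:4]`

`CC(=O)N(C)[C:6]1=[CH:5][C@@H:1](C)[O:4]1>>CC(=O)N(C)[C:6](/[CH:5]=[CH:1]/C)=[O:4]`

Read from left to right, both reactions drawn here are of one class: each is a four-electron ring opening of a 2H-oxete.

The single change between the two structures is the group on C6. In the (trimethylsilyl)methyl member that group is a methylene carbon carrying a silicon with three methyl groups; in the acetyl(methyl)amino member it is a nitrogen carrying one methyl and one acetyl group. Each reactant holds a four-membered ring of one oxygen and three carbons. Going round the ring, O4 is bonded to C1, C1 to C5, C5 to C6 by a double bond, and C6 back to O4. C1 carries a methyl group and a hydrogen, and C5 carries a hydrogen. In both reactions O4-C1 breaks, and as drawn no bond forms between atoms that were apart. In the same step O4-C6 rises to a double bond, C5-C1 rises to a double bond, and C6-C5 drops to a single bond. The changed group sits directly on C6, an atom whose two ring bonds both change order; C6 is bonded to O4, one end of the bond that breaks. The (trimethylsilyl)methyl member gives a ketone, and the acetyl(methyl)amino member gives an imide, whose nitrogen carries two carbonyl groups. In both products an open chain runs from the methyl on C1 through a C5-C1 double bond, drawn trans, to the carbonyl at C6.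

No structure is optimised anew for the other kind of energy: geometries and harmonic frequencies are those of B3LYP-D3(BJ)/def2-SVP; which barrier is the lower is said only for gaps over 1.0 kcal/mol; all barriers here come from one level, B3LYP-D3(BJ)/def2-SVP, in the gas phase; for either member a barrier is the height above the reactant at its lowest located minimum; a free energy here means 298.15 K and an ideal gas at 1 atm for every molecule. In electronic energy the barrier is 22.3 kcal/mol for the (trimethylsilyl)methyl member and 18.7 kcal/mol for the acetyl(methyl)amino member; the acetyl(methyl)amino member's is the lower by 3.6 kcal/mol. The (trimethylsilyl)methyl member's barrier stands at 20.1 kcal/mol and the acetyl(methyl)amino member's at 16.5 kcal/mol in free energy: the two lie 3.6 kcal/mol apart, and the acetyl(methyl)amino member has the lower barrier. With the change of the kind of energy the (trimethylsilyl)methyl member's barrier moves by -2.2 kcal/mol and the acetyl(methyl)amino member's by -2.2 kcal/mol: taken as the acetyl(methyl)amino member's barrier less the (trimethylsilyl)methyl member's, the gap is -3.6 kcal/mol before the change and after, the same to the tenth. For the 368 pairs counted in this class, which 264 reactions make up, 1.9 kcal/mol is the median size of a barrier's move and 0.4 kcal/mol that of a gap's; eight of ten gaps move by 1.0 kcal/mol or less; where the gap is called in electronic energy, in 296 pairs, the order holds in free energy in 282, turns in none and is too close to call in 14; the count takes in this pair too. For a further pair of this class, the gap in electronic energy carries over to free energy as it is, within 1.0 kcal/mol in eight cases of ten; the barriers themselves move at least twice as far: 1.9 kcal/mol in the median against 0.4 kcal/mol; what is counted is what the change of the kind of energy does to a pair's gap, not the error of the harmonic treatment. This pair's own move of the gap, 0.0 kcal/mol, lies within the 1.0 kcal/mol that covers eight cases of ten; the order of the two holds, with the acetyl(methyl)amino member the lower in electronic energy as in free energy.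

How often such an estimate holds was counted on some computed cases of the class; for further cases it may hold less often.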